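Take the structures as drawn, and look at what sits on or next to the reacting atoms: `CC=[C:6]=[O:2].CC[C:1](C)=[C:5]=O>>C/C=[C:6]1\[O:2][C:5](=O)[C@@:1]1(C)CC`. As drawn, from left to right, this step is a [2+2] cycloaddition of two ketenes to a 4-alkylidene beta-lactone (the diketene type).

Start with the left-hand partner, `CC=[C:6]=[O:2]`. What does it carry? Its central carbon, C6, has a double bond to O2 and a double bond to a carbon that bears one hydrogen and one methyl group. Now look at the other partner, `CC[C:1](C)=[C:5]=O`. Which atoms matter here? Its central carbon is C5, with a double bond to an unlabelled oxygen and a double bond to C1. C1 bears a methyl group and an ethyl group, and it has no hydrogen. Notice what the labels pick out: from the ketene of C6, the central carbon and its oxygen; from the ketene of C5, the central carbon and the carbon with the two alkyl groups.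

Which bonds change, then? Two bonds form, and each of them joins the two molecules. C1-C6 forms, a new carbon-carbon bond. C5-O2 forms, a new carbon-oxygen bond. Each ketene also has one double bond affected: C1-C5 drops to a single bond, and C6-O2 drops to a single bond.

What do you find in the product, `C/C=[C:6]1\[O:2][C:5](=O)[C@@:1]1(C)CC`? It has a new ring of four atoms: C1, C5, O2 and C6. C1 now bears the methyl group, the ethyl group and its two ring neighbours. C5 keeps its double bond to the oxygen outside the ring, and C6 keeps its double bond to the carbon with the methyl group.

B3LYP-D3(BJ)/def2-SVP, gas phase, for energies, geometries and harmonic frequencies alike; in this class two molecules meet at the saddle point, and both barriers count from the separated molecules. The energy that vibrations keep at absolute zero, the zero-point energy, differs between starting point and saddle point: that difference is added. 14.9 kcal/mol in electronic energy, 16.4 kcal/mol with zero-point energy: a correction of +1.5 kcal/mol. 272 reactions counted for the class: a median correction of +1.3 kcal/mol, four in five between +0.8 kcal/mol and +1.9 kcal/mol. What to try on a further reaction of the class: add 1.3 kcal/mol, allow a margin of 0.6 kcal/mol; at least four cases in five stayed inside that. For this reaction the sum is 16.2 kcal/mol, the computed barrier 16.4 kcal/mol: a gap of 0.2 kcal/mol, inside the margin.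

How often such an estimate holds was counted on some computed cases of the class; for further cases it may hold less often.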